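All four paths start from the same two molecules, the diene `N#C[c:5]1[cH:6][cH:3]o[cH:1]1` and the dienophile `COC[C:8](C)=[S:7]`. In the furan ring, C1 and C3 are the two carbons bonded to oxygen, and the cyano group stands on C5, next to C1. The thioketone has its carbon-sulfur double bond in C8-S7, and C8 bears a methyl group and the methoxymethyl group. Two bonds form in every path, one from C8 and one from S7, and they span C1 and C3 of the furan ring. Across all four, C8-S7 drops to a single bond, C1-C5 and C3-C6 each drop to a single bond, and C5-C6 rises to a double bond. At each transition state the reacting atoms form a ring of six atoms.

The fork is in which end goes where. One pairing joins C8 to C3 and S7 to C1, putting sulfur on the carbon beside C5: `N#C[c:5]1[cH:6][cH:3]o[cH:1]1.COC[C:8](C)=[S:7]>>COC[C@:8]1(C)[C@@H:3]2O[C@@H:1]([C:5](C#N)=[CH:6]2)[S:7]1`. The other pairing joins C8 to C1 and S7 to C3: `N#C[c:5]1[cH:6][cH:3]o[cH:1]1.COC[C:8](C)=[S:7]>>COC[C@@:8]1(C)[C@H:1]2O[C@H:3]([CH:6]=[C:5]2C#N)[S:7]1`. The pairing with sulfur on C1 goes by the name sulfur near inner substituent, and the one with sulfur on C3 by the name sulfur opposite inner substituent. Each pairing comes in an exo and an endo form, and that makes four products. The exo sulfur near inner substituent path ends at `COC[C@@]1(C)S[C@H]2O[C@@H]1C=C2C#N`, the exo sulfur opposite inner substituent path at `COC[C@]1(C)S[C@H]2C=C(C#N)[C@@H]1O2`, the endo sulfur near inner substituent path at `COC[C@@]1(C)S[C@@H]2O[C@H]1C=C2C#N`, and the endo sulfur opposite inner substituent path at `COC[C@@]1(C)S[C@H]2C=C(C#N)[C@@H]1O2`.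

As a bench chemist I have three questions. How far have the new bonds come at each transition state? How high is each barrier? Do the two new bonds keep pace with each other?

For the bond and charge figures, the charges are IAO charges and the bond orders are of Wiberg's kind, in the IAO basis, at B3LYP-D3(BJ)/def2-SVP. Start with the exo sulfur near inner substituent path, where C3-C8 and C1-S7 are the new bonds. How far have they come? The two forming bonds have made 45% of their change in bond order on average at the transition state of the exo sulfur near inner substituent path. On the two atoms of C1-S7 the optimised structure has a charge of 0.09 e on C1 and a charge of -0.10 e on S7.

The exo sulfur opposite inner substituent path swaps the partners and makes C1-C8 and C3-S7. Here the two forming bonds have made 44% of their change in bond order on average at the transition state of the exo sulfur opposite inner substituent path. The two atoms of C3-S7 carry a charge of 0.08 e on C3 and a charge of -0.13 e on S7.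

The endo sulfur near inner substituent path makes C3-C8 and C1-S7 again. In this case the two forming bonds have made 45% of their change in bond order on average at the transition state of the endo sulfur near inner substituent path. The two atoms of C1-S7 carry a charge of 0.09 e on C1 and a charge of -0.11 e on S7.

The endo sulfur opposite inner substituent path makes C1-C8 and C3-S7. For this one, the two forming bonds have made 44% of their change in bond order on average at the transition state of the endo sulfur opposite inner substituent path. The two atoms of C3-S7 carry a charge of 0.08 e on C3 and a charge of -0.13 e on S7.

Now for the energies. The setting, unless another is named: electronic energy, ωB97M-V/def2-TZVP//B3LYP-D3(BJ)/def2-SVP, the gas phase, with a barrier measured from the separated molecules. How do the four barriers stand? In rising order of the barrier in electronic energy above the separated molecules at ωB97M-V/def2-TZVP//B3LYP-D3(BJ)/def2-SVP in the gas phase: the endo sulfur opposite inner substituent path, 8.7 kcal/mol; the exo sulfur opposite inner substituent path, 10.3 kcal/mol, and the endo sulfur near inner substituent path, 10.5 kcal/mol, and the exo sulfur near inner substituent path, 11.0 kcal/mol, about the same. Across the four, the calculation has a range of 2.3 kcal/mol between the lowest and the highest value of the barrier in electronic energy above the separated molecules at ωB97M-V/def2-TZVP//B3LYP-D3(BJ)/def2-SVP in the gas phase in the series.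

Take the exo and endo forms of the sulfur opposite inner substituent pairing: the endo sulfur opposite inner substituent path is favoured over the exo sulfur opposite inner substituent path, of the paths computed. Between these two, the barrier in electronic energy above the separated molecules at ωB97M-V/def2-TZVP//B3LYP-D3(BJ)/def2-SVP in the gas phase of the endo sulfur opposite inner substituent path lies 1.6 kcal/mol below that of the exo sulfur opposite inner substituent path. Within the endo pair, the barrier in electronic energy above the separated molecules at ωB97M-V/def2-TZVP//B3LYP-D3(BJ)/def2-SVP in the gas phase of the endo sulfur opposite inner substituent path lies 1.8 kcal/mol below that of the endo sulfur near inner substituent path. Set beside the remaining exo form, the barrier in electronic energy above the separated molecules at ωB97M-V/def2-TZVP//B3LYP-D3(BJ)/def2-SVP in the gas phase of the endo sulfur opposite inner substituent path lies 2.3 kcal/mol below that of the exo sulfur near inner substituent path.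

Next, the products. The calculation has a reaction energy of -14.6 kcal/mol in electronic energy between the separate, relaxed molecules of the two sides at ωB97M-V/def2-TZVP//B3LYP-D3(BJ)/def2-SVP in the gas phase on the exo sulfur near inner substituent path. Beside it stands a reaction energy of -15.4 kcal/mol in electronic energy between the separate, relaxed molecules of the two sides at ωB97M-V/def2-TZVP//B3LYP-D3(BJ)/def2-SVP in the gas phase on the exo sulfur opposite inner substituent path. Then comes a reaction energy of -14.7 kcal/mol in electronic energy between the separate, relaxed molecules of the two sides at ωB97M-V/def2-TZVP//B3LYP-D3(BJ)/def2-SVP in the gas phase on the endo sulfur near inner substituent path. The fourth is a reaction energy of -16.3 kcal/mol in electronic energy between the separate, relaxed molecules of the two sides at ωB97M-V/def2-TZVP//B3LYP-D3(BJ)/def2-SVP in the gas phase on the endo sulfur opposite inner substituent path.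

Where along its path does each transition state stand? The transition state is central in all four paths. How evenly do the two new bonds advance? In rising order of the synchronicity at the transition state: the endo sulfur opposite inner substituent path, 0.85, and the exo sulfur opposite inner substituent path, 0.86, about the same; the endo sulfur near inner substituent path, 0.96, and the exo sulfur near inner substituent path, 0.98, about the same. And the two bonds of the sulfur near inner substituent pairing? C3-C8 and C1-S7 are about equally far along at the transition state of the exo sulfur near inner substituent path, and at the transition state of the endo sulfur near inner substituent path, C3-C8 and C1-S7 are about equally far along.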